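All the forecaster had to go on was the two drawn molecules, the list of bonds that change, and the method to be used; it saw nothing of the energies or the geometry. To fix names, partner A is `C[N-:7][N+:8]#[C:1]C(F)(F)F`, which bears C1, N7 and N8, and partner B is `[CH2:6]=[CH:9]OC(C)=O`, which bears C6 and C9. In partner A the carbon C1 carries the trifluoromethyl group and is drawn triply bonded to N8, and N8 is joined to N7, which carries a methyl group and the formal negative charge. In partner B the carbon C9 carries the acetate oxygen and C6 is the plain methylene end of the double bond. The product is `CC(=O)O[C@H:9]1[CH2:6][N:7](C)[N:8]=[C:1]1C(F)(F)F`, a five-membered ring. To get there, C1-C9 forms and N7-C6 forms. The triple bond C1-N8 drops to a double bond. The double bond C9-C6 drops to a single bond.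

The forecaster reasoned that the trifluoromethyl group would make C1 the electrophilic end of partner A, and that N7 would be the nucleophilic end. It reasoned that the acetate oxygen would push electrons into the double bond, so that C6 should be the nucleophilic carbon of partner B. To the forecaster this pairing of atoms was the mismatched one, so it expected a penalty on the barrier. It also thought that partner A would be a very reactive species and that the ring closure would release a great deal of energy, so the barrier should still stay moderate. From the same two points the forecaster inferred that the transition state should come early, with both new bonds still long. It expected overlap at C1 to develop soonest, so that C1-C9 should be the shorter contact and N7-C6 the longer one.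

Now to the calculation, geometry before energy. As to the course of the ring closure, the path runs in one stage, and the saddle point has a single imaginary frequency of 330i cm-1. The reacting atoms make a ring of five atoms there. The optimised saddle point has C1-C9 at 2.31 Å at the transition state. The forecast of 2.25 Å for C1-C9 was 0.06 Å too short, which counts as a hit. On the nitrogen side the structure shows N7-C6 at 2.41 Å. For this contact, the forecast of 2.45 Å for N7-C6 was 0.04 Å too long, which counts as a hit. For scale, the finished ring has C1-C9 at 1.51 Å at the product end of the path and N7-C6 at 1.47 Å.

Distances are one way of asking how much bonding is in place; bond orders are another. A word on definitions: the charges are IAO charges and the bond orders are of Wiberg's kind, in the IAO basis, at B3LYP-D3(BJ)/def2-SVP. By that yardstick C1-C9 has covered 25% of the way to its product bond order at the transition state, and N7-C6 has covered 22% of the way to its product bond order. The old multiple bonds at the same point show a bond order of 2.00 for C1-N8 and a bond order of 1.66 for C9-C6. On where the saddle point sits along the path, the blind forecast that the transition state would be early holds: this is an early transition state.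

What remains is the cost. On conventions, what follows is electronic energy at ωB97M-V/def2-TZVP on geometries from B3LYP-D3(BJ)/def2-SVP in the gas phase wherever nothing else is named, with each barrier counted from the complex of the two partners. Between its two ends the path has a reaction energy of -68.2 kcal/mol in electronic energy between the minima at the two ends of the path at ωB97M-V/def2-TZVP//B3LYP-D3(BJ)/def2-SVP in the gas phase. The climb to the saddle point comes out as a barrier in electronic energy above the complex of the two partners at ωB97M-V/def2-TZVP//B3LYP-D3(BJ)/def2-SVP in the gas phase that comes to 11.2 kcal/mol. The blind forecast of 13.5 kcal/mol for the barrier in electronic energy above the complex of the two partners at ωB97M-V/def2-TZVP//B3LYP-D3(BJ)/def2-SVP in the gas phase was 2.3 kcal/mol too high.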